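In the reactant `C1(O)C(=O)c2ccccc2C(=O)C=1[C@H](c1c(OC[CH:1]=[CH2:5])[c:3]cc(c1)Br)NCc1ccccc1`, C3 is an aromatic ring carbon with an unpaired electron, and its neighbouring ring carbon bears the ether oxygen of an allyl group. That group holds the double bond between C1 and C5, and C5 is its terminal methylene carbon. The other position next to the oxygen-bearing carbon carries the carbon with the benzylamino group, and a bromine sits on the ring as well. The reaction as drawn is `OC1C(=O)c2ccccc2C(=O)C=1[C@@H](NCc1ccccc1)c1c([c:3]cc(c1)Br)OC[CH:1]=[CH2:5]>>[CH2:5]1[c:3]2cc(Br)cc([C@@H](C3C(=O)c4ccccc4C(C=3O)=O)NCc3ccccc3)c2OC[CH:1]1`. The C5-C3 bond forms, and C5-C1 turns into a single bond, which leaves C1 with the unpaired electron. What happens here is a closure of a six-membered ring by an aryl radical onto an allyl group.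

The forecaster reasoned that an aryl radical should be very reactive. Addition at a terminal methylene carbon should be intrinsically easy, and the forecaster expected a low barrier for additions of this type. The short tether through the oxygen and the methylene group should make the approach of C3 to C5 hard. The forecaster expected that twisting the allyl group would add a further cost; that cost should put the barrier somewhat above the usual low value. The forecaster reasoned that a strongly exothermic step should have an early transition state with a long forming bond. It thought that the tether would pull this bond slightly shorter than in an unconstrained addition.

OrbMol v2 (a neural network potential) provided both energies and geometries. Energies are gas-phase electronic energy, measured from the starting minimum. The computed saddle point shows C5-C3 at 2.33 Å in the transition state and C5-C1 at 1.34 Å in the transition structure. The forecast of 2.30 Å for C5-C3 turned out 0.03 Å too short. The reactant has C5-C1 of length 1.32 Å at the reactant end of the path. The product has C5-C3 of length 1.51 Å in the path's last minimum and C5-C1 at 1.48 Å at the end of the path. Now the height of the climb: the computation returns a 7.4 kcal/mol barrier. The blind forecast of 9.0 kcal/mol for the barrier was 1.6 kcal/mol too high. For the step as a whole, the calculation finds a -38.8 kcal/mol reaction energy between the path's two minima. A single starting conformer stands behind the barrier. The potential stands in for ωB97M-V with def2-TZVPD.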